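Two bonds have to be made in `C[C:6]1=[N+:7]([O-:8])CCC1.c1cc([C:1]#[CH:5])ccn1>>C[C@:6]12CCC[N:7]1[O:8][CH:5]=[C:1]2c1ccncc1`: C6-C1, between the nitrone carbon that carries the methyl group and the alkyne carbon that carries the pyridine ring, and O8-C5, between the nitrone oxygen and the terminal alkyne carbon. No bond has to be cut outright. C6-N7, double in the nitrone `C[C:6]1=[N+:7]([O-:8])CCC1`, drops to a single bond, and C1-C5, triple in `C#Cc1ccncc1`, is drawn double in the product. The formal charges of the nitrone, plus on N7 and minus on O8, are gone from the product. C6 and N7 already belong to a ring of five atoms. The alkyne has two different ends, and the nitrone can meet it in two ways.

The pairing above is the substituted carbon at carbon path, where the substituted carbon C1 becomes bonded to the carbon C6 and the product is `C[C@]12CCCN1OC=C2c1ccncc1`. The other pairing, `C[C:6]1=[N+:7]([O-:8])CCC1.c1cc([C:1]#[CH:5])ccn1>>C[C@:6]12CCC[N:7]1[O:8][C:1](c1ccncc1)=[CH:5]2`, is the substituted carbon at oxygen path: here C6-C5 and O8-C1 form, and the product is `C[C@@:6]12[CH:5]=[C:1](c3ccncc3)[O:8][N:7]1CCC2`. On this path too, C6-N7 drops to a single bond and C1-C5 goes from triple to double. Each product contains a new ring of five atoms made up of C6, N7, O8, C1 and C5, and this ring shares the C6-N7 bond with the old ring. The products differ in the place of the pyridine ring: on the carbon next to C6 in the first, on the carbon next to O8 in the second. Which pairing has the smaller barrier, and by how much? How far has each new bond come at each saddle point, and what differs between the two transition states?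

By bond order is meant the Wiberg bond order in the IAO basis, by charge the IAO charge, at B3LYP-D3(BJ)/def2-SVP. At each saddle point the reacting atoms form a ring of five atoms, and the transition state is early in both paths. Now the new bonds. C6-C1 has covered 23% of the way to its product bond order at the transition state of the substituted carbon at carbon path, and O8-C5 has covered 42% of the way to its product bond order. The other pairing has its own two figures: C6-C5 has covered 37% of the way to its product bond order at the transition state of the substituted carbon at oxygen path, and O8-C1 has covered 26% of the way to its product bond order.

Energies come next. The level is ωB97M-V/def2-TZVP//B3LYP-D3(BJ)/def2-SVP in the gas phase, the energies are given in electronic energy and a barrier is counted from the separated molecules, unless something else is named. What does each ring closure come to overall? The reaction energy in electronic energy between the separate, relaxed molecules of the two sides at ωB97M-V/def2-TZVP//B3LYP-D3(BJ)/def2-SVP in the gas phase on the substituted carbon at oxygen path, -48.9 kcal/mol, is lower than that on the substituted carbon at carbon path, -47.7 kcal/mol. How high is the barrier on each path, and how wide is the gap between them? In the calculation, going from the substituted carbon at oxygen path to the substituted carbon at carbon path lowers the barrier in electronic energy above the separated molecules at ωB97M-V/def2-TZVP//B3LYP-D3(BJ)/def2-SVP in the gas phase by 3.2 kcal/mol, from 12.9 kcal/mol to 9.7 kcal/mol. The substituted carbon at carbon path is favoured over the substituted carbon at oxygen path, of the paths computed. A second comparison comes from the method that produced the geometries: the barrier in electronic energy above the separated molecules at B3LYP-D3(BJ)/def2-SVP in the gas phase on the substituted carbon at carbon path, 5.0 kcal/mol, is lower than that on the substituted carbon at oxygen path, 7.8 kcal/mol.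

In what do the two transition states differ? The charges are the place to look. For the nitrone carbon, the charge on C6 at the transition state of the substituted carbon at carbon path, 0.15 e, is more positive than that at the transition state of the substituted carbon at oxygen path, 0.12 e. The two former alkyne carbons carry -0.15 e on C1 at the transition state of the substituted carbon at carbon path and -0.10 e on C5. In the other pairing the same two atoms carry -0.26 e on C5 at the transition state of the substituted carbon at oxygen path and 0.01 e on C1. For the nitrone oxygen, the charge on O8 at the transition state of the substituted carbon at carbon path, -0.38 e, is more positive than that at the transition state of the substituted carbon at oxygen path, -0.43 e. Does the charge on O8 at the transition state go along with the barrier in this pair? In this pair the lower barrier in electronic energy above the separated molecules at ωB97M-V/def2-TZVP//B3LYP-D3(BJ)/def2-SVP in the gas phase goes with the less negative charge on O8 at the transition state.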